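How high is the barrier of this step, and from where should we count it?

Let us begin with the drawing, `C=C[N:1]=[N+:4]=[N-:6].O=C1OC[CH:5]=[CH:9]1>>C=C[N:1]1[N:4]=[N:6][C@@H:5]2COC(=O)[C@H:9]12`, and read what sits on the reacting atoms. N1 carries the vinyl group, N4 stands in the middle of the azide chain, and N6 is its terminal nitrogen. The other molecule is a five-membered lactone ring. C9 sits next to the carbonyl carbon, and C5 sits next to the methylene that bears the ring oxygen. Two bonds form, N1-C9 and N6-C5. A new five-membered ring closes on the lactone. C9-C5 drops to a single bond, and so does N1-N4.

As drawn, from left to right, this step is a 1,3-dipolar cycloaddition of an azide to an alkene.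

What would one expect from these structures alone? The forecaster reasoned that azides add more slowly than some other dipoles. It expected the ester group beside C9 to help the addition along. The forecaster judged from these two points how high the barrier should be. The forecaster thought that the new sigma bonds should outweigh the lost carbon-carbon pi bond and the cumulated azide. It expected the fused bicyclic product to give some of that gain back, and it judged the step moderately exothermic overall.

Now we need a convention for the numbers. Unless something else is named, barriers are counted from the separated molecules and given in electronic energy, in the gas phase, at ωB97M-V/def2-TZVP//B3LYP-D3(BJ)/def2-SVP. For this saddle point the calculation gives a 19.9 kcal/mol barrier in electronic energy above the separated molecules at ωB97M-V/def2-TZVP//B3LYP-D3(BJ)/def2-SVP in the gas phase. The blind forecast of 20.0 kcal/mol for the barrier in electronic energy above the separated molecules at ωB97M-V/def2-TZVP//B3LYP-D3(BJ)/def2-SVP in the gas phase proved 0.1 kcal/mol too high, which counts as a hit.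

So much for the first starting point. The second one is the complex that the two partners form, the minimum at the reactant end of the path, and there the count comes to a 24.2 kcal/mol barrier in electronic energy above the complex of the two partners at ωB97M-V/def2-TZVP//B3LYP-D3(BJ)/def2-SVP in the gas phase.

Take the level of theory next, on the same geometries. The barrier in electronic energy above the separated molecules in the gas phase, always with the saddle point and the minima on both sides as optimised at B3LYP-D3(BJ)/def2-SVP, comes to 13.3 kcal/mol at B3LYP-D3(BJ)/def2-SVP, 17.8 kcal/mol at B3LYP-D3(BJ)/def2-TZVP, 22.3 kcal/mol at M06-2X/def2-TZVP, 12.9 kcal/mol at PBE0-D3(BJ)/def2-SVP and 19.9 kcal/mol at ωB97M-V/def2-TZVP. Set against the geometry's own level, going from B3LYP-D3(BJ)/def2-SVP to B3LYP-D3(BJ)/def2-TZVP//B3LYP-D3(BJ)/def2-SVP, in electronic energy in the gas phase, raises the barrier, counted from the separated molecules, by 4.5 kcal/mol. In the second comparison, going from B3LYP-D3(BJ)/def2-SVP to M06-2X/def2-TZVP//B3LYP-D3(BJ)/def2-SVP, in electronic energy in the gas phase, raises the barrier, counted from the separated molecules, by 9.0 kcal/mol. For the remaining level, going from B3LYP-D3(BJ)/def2-SVP to PBE0-D3(BJ)/def2-SVP//B3LYP-D3(BJ)/def2-SVP, in electronic energy in the gas phase, moves the barrier, counted from the separated molecules, by 0.4 kcal/mol: the two values count as about the same.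

The step leads to the fused product `C=CN1N=N[C@@H]2COC(=O)[C@@H]21`. The path ends with a reaction energy that comes to -21.0 kcal/mol in electronic energy between the minima at the two ends of the path at ωB97M-V/def2-TZVP//B3LYP-D3(BJ)/def2-SVP in the gas phase. The same path shows a reaction energy that comes to -17.4 kcal/mol in electronic energy between the minima at the two ends of the path at B3LYP-D3(BJ)/def2-SVP in the gas phase. The separated molecules show a reaction energy that comes to -27.2 kcal/mol in electronic energy between the separate, relaxed molecules of the two sides at ωB97M-V/def2-TZVP//B3LYP-D3(BJ)/def2-SVP in the gas phase. The blind forecast of -24.0 kcal/mol for the reaction energy in electronic energy between the separate, relaxed molecules of the two sides at ωB97M-V/def2-TZVP//B3LYP-D3(BJ)/def2-SVP in the gas phase proved 3.2 kcal/mol too high.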